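At what point on its path does the saddle point of this step lie, and how does that point stand among the steps of its class?

The groups at the reacting atoms can be read off the reaction as drawn: `CC(C)(C)/[C:2]([C:6](=[OH+])[CH:9]=[CH2:5])=[CH:1]\F>>CC(C)(C)[C:2]1=[C:6](O)[CH+:9][CH2:5][C@H:1]1F`. C1 is an alkene carbon that bears one hydrogen and one fluorine atom, and it is doubly bonded to C2. C2 bears the tert-butyl group and is joined by a single bond to C6. C6 is the carbon of a protonated carbonyl group: its doubly bonded oxygen holds one hydrogen and the formal positive charge. On its other side C6 is joined to C9, a carbon with one hydrogen, and C9 is doubly bonded to C5, a methylene end. The reactant is an open chain of five carbons, running C1, C2, C6, C9, C5, with a double bond at each end of the chain and the protonated carbonyl carbon at its centre. The fluorine atom and the tert-butyl group stand on neighbouring carbons of one arm, C1 and C2. The other arm, C9 and C5, carries hydrogens alone.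

As drawn, from left to right, this step is a Nazarov cyclisation.

One new bond forms in this step: C5-C1, between the two ends of the chain. The drawn product holds a five-membered ring of carbons. Read round that ring from C1, the atoms run C2, C6, C9, C5 and back to C1. C5-C9 drops to a single bond, and C2-C1 drops to a single bond. C1 is now a saturated ring carbon with its hydrogen and its fluorine atom, and the product is drawn with a defined configuration at this centre. C5 is now a ring methylene group. C2 keeps the tert-butyl group and, as drawn, is doubly bonded to C6, which now carries a hydroxyl group. The formal positive charge stands on the oxygen in the reactant and on C9 in the product, where C9 holds one hydrogen and lies between C6 and C5.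

Counted from the minimum at the reactant end of the path, the energies are electronic, at B3LYP-D3(BJ)/def2-SVP in the gas phase; how far a bond has come is measured by the share made of its change in Wiberg bond order from end to end of the path. The barrier comes to 13.4 kcal/mol, the reaction energy to -6.7 kcal/mol. The saddle point has C5-C1 at 2.13 Å (bond order 0.40). The forming bond has come 39% of its way at the saddle point; the 134 steps of its class computed alike show a median of 40%, eight of ten between 33% and 50%: this step lies inside that span. Halved at the median of their reaction energies, -5.8 kcal/mol, these steps show a median of 36% at the saddle points of the half with the lower reaction energies and of 46% in the other half: in this class the bonds have come less far at the saddle points of the steps with the lower reaction energies; this step is of the half with the lower reaction energies. Three classes, computed alike and ordered by their median reaction energies, each with that median and, behind it, the median of how far the bonds have come at its saddle points: 30 steps of the kind a gas-phase four-centre addition of a single alcohol molecule across the two carbons of a ketene: -38.7 kcal/mol, 46%; 97 steps of the kind a ring closure of an N-acyl nitrile imine to a 1,3,4-oxadiazole: -31.8 kcal/mol, 16%; this step's own class, 134 steps: -5.8 kcal/mol, 40%. Eight of ten or more of the steps of this step's class keep within 10 points of its median; allow for as much on a next step of the class; less far the lower that next step's reaction energy. At the more reliable ωB97M-V/def2-TZVP the median reaction energy for the ring closure of an N-acyl nitrile imine to a 1,3,4-oxadiazole would be about -41 kcal/mol in place of -31.8 kcal/mol.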